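A: Start with the groups on the reactant in `CO[C:7]1=[CH:9][C:6](=O)[C@H:2]1OC(C)=O>>CO/[C:7]([CH:9]=[C:6]=O)=[CH:2]\OC(C)=O`. C2 carries one hydrogen and the acetoxy group through its oxygen, and it is the stereocentre as drawn. C7, its neighbour, carries the methoxy group. C6 is the carbonyl carbon, and C9 carries one hydrogen.

B: How are those four carbons linked?

A: In a four-membered ring. C7 and C9 share the ring double bond, C9 is bonded to C6, C6 to C2, and C2 to C7. So the carbonyl carbon is bonded to the carbon that bears the acetoxy group, and the methoxy group stands on one carbon of the ring double bond.

B: And the other side of the arrow?

A: The chain `CO/[C:7]([CH:9]=[C:6]=O)=[CH:2]\OC(C)=O` has no ring. Its oxygen stands on C6, C6 is double-bonded to C9, C9 is single-bonded to C7, and C7 is double-bonded to C2. C2 is not a stereocentre there.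

B: Which bond has to go?

A: C6-C2 breaks, and that is the one bond that breaks. Nothing forms between atoms that were apart: each bond of the product is already there in the reactant, with its order changed or unchanged.

B: And the orders?

A: C6-C9 rises to a double bond, which gives the ketene at C6 with its oxygen. C7-C2 rises to a double bond as well. C9-C7 drops to a single bond.

B: So the ring double bond at C9-C7 is gone, and C7 has its double bond to C2?

A: Yes. The methoxy and acetoxy groups stay on their carbons, so in the product they stand at the two ends of the C7-C2 double bond. C9 keeps its hydrogen and C6 its oxygen.

B: What does this ring opening cost in energy?

A: No structure was relaxed in a solvent: each number there rests on single points at the gas-phase geometries and is set against the gas phase; energies are electronic, at B3LYP-D3(BJ)/def2-SVP, the barrier counted from the minimum at the reactant end of the path; 0.5 kcal/mol or less counts as about the same. The calculation gives this ring opening a barrier of 21.9 kcal/mol in the gas phase.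

B: The conductor-like model raises the barrier by 1.8 kcal/mol in acetonitrile and raises it by 1.0 kcal/mol in toluene.

A: SMD raises the barrier by 2.4 kcal/mol in acetonitrile and raises it by 1.7 kcal/mol in toluene.

B: Between the conductor-like model and SMD the barrier differs most for toluene: by 0.7 kcal/mol, SMD's being the higher.

A: By charge is meant the IAO charge.

B: The labelled atoms are the ring carbons C2, C6, C7 and C9 of the reactant as drawn: C6-C2 breaks, C6-C9 and C7-C2 each rise to a double bond, and C9-C7 drops to a single bond.

A: At the transition state the labelled atoms bear 0.16 e more charge, signs aside, than at the reactant end of the path.

B: Of every 100 steps computed alike whose labelled atoms bear over 0.10 e more charge, signs aside, at the transition state, acetonitrile in the conductor-like model lowers the barrier in 64, leaves it about the same in 20 and raises it in 16: this step is one of the 16 with the higher barrier; in SMD acetonitrile raises this step's barrier.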